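The bonds to be made and broken are read from the two sides of the reaction as drawn: `CCC(=O)[C:2](=[O:3])[CH:7]=[C:10]=[O:6].C1C[C:5](=[O:8])C1>>CCC(=O)[C:2]1=[CH:7][C:10](=[O:6])[O:8][C:5]2(CCC2)[O:3]1`. As drawn, from left to right, this step is a [4+2] cycloaddition of an alpha-oxoketene with a carbonyl compound to a 1,3-dioxin-4-one. In the alpha-oxoketene `CCC(=O)[C:2](=[O:3])[CH:7]=[C:10]=[O:6]`, C2 is a ketone carbon double-bonded to O3 and joined to a propanoyl group and to C7. C7 bears one hydrogen and is double-bonded to the ketene carbon C10, which is double-bonded to O6. The carbonyl compound `C1C[C:5](=[O:8])C1` is cyclobutanone, with C5 in a four-membered ring and O8 as its carbonyl oxygen. The product `CCC(=O)[C:2]1=[CH:7][C:10](=[O:6])[O:8][C:5]2(CCC2)[O:3]1` contains a six-membered ring made of C2, C7, C10, O8, C5 and O3. Two new bonds stand in that ring: O3-C5 forms and C10-O8 forms. No bond is lost outright. O3-C2, C7-C10 and C5-O8 each drop to a single bond, and C2-C7 rises to a double bond. In the product, C5 bears O3 and O8 and is shared by the six-membered ring and the four-membered ring. C10 carries O6 as a carbonyl oxygen beside its bond to O8, and C2 bears the propanoyl group beside its bond to O3.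

The comparison is of electronic energies in the gas phase; the geometries come from B3LYP-D3(BJ)/def2-SVP and stay the same at both levels; each reaction energy is taken between the separate, relaxed molecules of the two sides. At B3LYP-D3(BJ)/def2-SVP this step's reaction energy is -25.3 kcal/mol; at B3LYP-D3(BJ)/def2-TZVP it is -17.8 kcal/mol; the shift is +7.5 kcal/mol. Over 473 counted steps of this class, the same change of level shifts the reaction energy by +7.6 kcal/mol in the median, by +6.4 kcal/mol to +9.2 kcal/mol in eight of ten; among those counted, this step lies inside that span. With a further step of this class in hand, the estimate of the reaction energy at B3LYP-D3(BJ)/def2-TZVP is the value at B3LYP-D3(BJ)/def2-SVP plus 7.6 kcal/mol, with a margin of 1.6 kcal/mol, as far as that span reaches from the median; the margin tells how well the one level can stand in for the other in this class, not how accurate either is. Worked on this step, -25.3 kcal/mol plus 7.6 kcal/mol makes -17.7 kcal/mol, where B3LYP-D3(BJ)/def2-TZVP gives -17.8 kcal/mol, a gap of 0.1 kcal/mol, inside the margin. With the geometries unchanged, a better level, ωB97M-V/def2-TZVP, gives this step a reaction energy of -25.2 kcal/mol.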